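`C[C:7](N)([NH2:6])[CH2:5][C:1](N)=[CH2:8]`

C7 bears a methyl group and two amino groups, one of them N6 with its hydrogen H6, and it is joined to the methylene carbon C5. C5 is bonded to C1, which bears the third amino group and a double bond to the terminal methylene carbon C8. The reactant holds no ring as drawn. The step as drawn is `C[C:7](N)([NH2:6])[CH2:5][C:1](N)=[CH2:8]>>N[C:1]([CH3:8])=[CH2:5].[H]/[N:6]=[C:7](\C)N`. Across the arrow C8-H6 forms, N6-H6 breaks and C7-C5 breaks. C7-N6 rises to a double bond, C1-C5 rises to a double bond, and C8-C1 drops to a single bond. H6 thus passes from N6 to C8, and C8 ends as a methyl carbon. C7 keeps its methyl group and both nitrogens. The reactant `[CH2:8]=[C:1](N)[CH2:5][C:7](C)(N)[NH2:6]` therefore comes apart into two fragments: `[CH2:5]=[C:1]([CH3:8])N`, holding C1, C5 and C8, and `[H]/[N:6]=[C:7](\C)N`, holding C7 and N6.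

The forecaster reasoned that the two nitrogens on C7 would stabilise the unsaturation developing there once C7-C5 stretched. The forecaster argued that the amino group on C1 would push electron density toward C8 and make that carbon a better acceptor for the migrating hydrogen. It assumed that an all-hydrocarbon counterpart would be thermally demanding, and it concluded that both effects would lower the barrier. The forecaster judged C7-C5 to be the weak link and N6-H6 to be strong. It argued that C8 would be only a modestly basic acceptor. It expected the hydrogen transfer to lag, and it expected C7-C5 to change before N6-H6. The transition state should sit near the middle of the path. The forecaster pictured the motions as coupled through the cyclic arrangement, so it expected one continuous stage.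

The path can now be followed from its reactant end. What follows is electronic energy at B3LYP-D3(BJ)/def2-SVP in the gas phase wherever nothing else is named, with each barrier counted from the minimum at the reactant end of the path. Three bonds carry the story, and each has a length and a bond order to read. By bond order is meant the Wiberg bond order in the IAO basis. What is there to see at the start of the stretch? Look at the distance from H6 to C8, at N6-H6, and at C7-C5. At 3% of the stretch of the path in which the bonds change the electronic energy at B3LYP-D3(BJ)/def2-SVP in the gas phase is 10.1 kcal/mol above the minimum at the reactant end of the path, with C8-H6 at 2.03 Å (bond order 0.05), N6-H6 at 1.02 Å (0.86), C7-C5 at 1.66 Å (0.89).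

The next place to look at is the top of the climb. At the transition state the reacting atoms H6, N6, C7, C5, C1 and C8 form a ring of six atoms. Where along the stretch does it lie? The transition state lies at 50% of the stretch of the path in which the bonds change. At 50% of the stretch of the path in which the bonds change the electronic energy at B3LYP-D3(BJ)/def2-SVP in the gas phase is 40.8 kcal/mol above the minimum at the reactant end of the path, with C8-H6 at 1.38 Å (bond order 0.46), N6-H6 at 1.35 Å (0.44), C7-C5 at 2.12 Å (0.42).

How high is that saddle point? The climb comes out as a 40.8 kcal/mol barrier in electronic energy above the minimum at the reactant end of the path at B3LYP-D3(BJ)/def2-SVP in the gas phase. Beside it stands a 47.5 kcal/mol barrier in electronic energy above the minimum at the reactant end of the path at ωB97M-V/def2-TZVP//B3LYP-D3(BJ)/def2-SVP in the gas phase. On the height of the climb, the blind forecast of 35.0 kcal/mol for the barrier in electronic energy above the minimum at the reactant end of the path at B3LYP-D3(BJ)/def2-SVP in the gas phase was 5.8 kcal/mol too low. The blind forecast that the transition state would be central holds: judged by how far the bond changes have come, the transition state is central.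

How do the three bonds stand against each other along the path? In the calculation, C8-H6 reaches half of its change at 50% of the stretch of the path in which the bonds change, N6-H6 reaches half of its change at 49% of that stretch, and C7-C5 reaches half of its change at 47% of that stretch. C7-C5 and N6-H6 are about equally far along at the transition state. As for the sequence, the blind forecast that C7-C5 would change before N6-H6 along the path stays open: the calculation does not settle it. The course of the path as a whole comes next: the forecast that the path would run in one stage holds: the path runs in one stage.

One more look at the same three bonds belongs near the other end of the stretch. At 97% of the stretch of the path in which the bonds change the electronic energy at B3LYP-D3(BJ)/def2-SVP in the gas phase is 17.6 kcal/mol above the minimum at the reactant end of the path, with C8-H6 at 1.10 Å (bond order 0.89), N6-H6 at 2.01 Å (0.05), C7-C5 at 2.59 Å (0.04). At 97% of that stretch the path is not yet at its end: the energy there lies 14.8 kcal/mol above the minimum at the product end of the path. The step carries a 2.8 kcal/mol reaction energy in electronic energy between the minima at the two ends of the path at B3LYP-D3(BJ)/def2-SVP in the gas phase.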